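Which groups sit on or next to the reacting atoms? The step as drawn is `C[C:3](=[O:2])[C@@H:7](C1CC1)[Si:4](C)(C)C>>C/[C:3]([O:2][Si:4](C)(C)C)=[CH:7]/C1CC1`.

The step drawn here, read from left to right, is a 1,3-shift of a silyl group from carbon to oxygen.

What is the molecule on the left? It is a methyl ketone, `C[C:3](=[O:2])[C@@H:7](C1CC1)[Si:4](C)(C)C`. Its carbonyl carbon C3 carries a methyl group and is double-bonded to O2, and O2 bears nothing else. The neighbouring carbon C7 is a stereocentre. It holds one hydrogen, a cyclopropyl group and Si4, the silicon of a trimethylsilyl group.

What is the molecule on the right? It is a silyl enol ether, `C/[C:3](=[CH:7]/C1CC1)[O:2][Si:4](C)(C)C`. O2 stands between C3 and the trimethylsilyl group, and C3 also bears the methyl group. C7 holds one hydrogen and the cyclopropyl group and is no stereocentre on this side. As drawn, the methyl group on C3 and the cyclopropyl group on C7 stand trans across the carbon-carbon double bond.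

Which bonds change between the two sides? Si4 passes from C7 to O2: Si4-O2 forms and Si4-C7 breaks. Between the carbon and the oxygen of the old carbonyl group, C3-O2 drops to a single bond. Next to it, C7-C3 rises to a double bond.

One set of geometries, optimised at B3LYP-D3(BJ)/def2-SVP, serves both levels; a reaction energy is the difference between the reactant and the product, each at its lowest located minimum; electronic energies in the gas phase are used throughout. This step's reaction energy is -10.0 kcal/mol at B3LYP-D3(BJ)/def2-SVP and -11.6 kcal/mol at ωB97M-V/def2-TZVP; the shift is -1.6 kcal/mol. In this class, with 203 steps counted, the median shift is -1.8 kcal/mol and eight of ten fall between -2.6 kcal/mol and -0.4 kcal/mol; this step, one of those counted, lies inside that span. On a further step of the class, take 1.8 kcal/mol off the value at B3LYP-D3(BJ)/def2-SVP, and the result estimates its reaction energy at ωB97M-V/def2-TZVP, allowing 1.4 kcal/mol, that span's farthest reach from its median; what the margin covers is the shift's spread among the counted steps, not the error of either level. Worked on this step, -10.0 kcal/mol less 1.8 kcal/mol makes -11.8 kcal/mol, where ωB97M-V/def2-TZVP gives -11.6 kcal/mol, 0.2 kcal/mol away, inside the margin.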